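At the reactant end of the path, before any bond has started to change, there are two molecules. The reaction as drawn is `O=C(C(F)(F)F)[C:4]1=C[CH:7]=[CH:11][CH2:12][CH2:6]1.O=C1OC(=O)[CH:3]=[CH:1]1>>O=C(C(F)(F)F)[c:4]1c[cH:7][cH:11][cH:12][cH:6]1.O=C1OC(=O)[CH2:3][CH2:1]1`. The step drawn here, read from left to right, is a transfer of two hydrogens from a dihydroarene to an alkene, drawn as one step.

What is the molecule on the left? It is `O=C([C:4]1=C[CH:7]=[CH:11][CH2:12][CH2:6]1)C(F)(F)F`, a six-membered carbon ring. Going round from C4, a double bond joins C4 to an unlabelled ring carbon, which is joined to C7. A double bond joins C7 to C11, C11 is joined to C12, C12 to C6, and C6 back to C4. The ring therefore holds a conjugated diene and two neighbouring methylene carbons, C12 and C6. Each methylene carbon carries two hydrogens: H12 is one of the pair on C12, and H6 is one of the pair on C6.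

What is the second molecule? It is `O=C1[CH:1]=[CH:3]C(=O)O1`, maleic anhydride. Its five-membered ring is made of two carbonyl carbons, one ring oxygen and the two alkene carbons, C1 and C3. Each of these alkene carbons carries one hydrogen.

Which bonds form and which break? Two bonds break and two form. H12-C12 breaks and H12-C1 forms, which moves H12 from C12 to C1. C6-H6 breaks and H6-C3 forms, which moves H6 from C6 to C3. Both hydrogens come from neighbouring ring carbons and land on the two neighbouring carbons of the alkene.

What becomes of the carbon frameworks? No carbon-carbon bond forms or breaks. C1-C3 drops to a single bond, and the five-membered ring ends as succinic anhydride, `O=C1CCC(=O)O1`. In the six-membered ring, C12-C6 gains double-bond character, as do C12-C11 and C6-C4. C7-C11, drawn double in the reactant, ends as a bond of the benzene ring in `O=C(c1ccccc1)C(F)(F)F`.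

What stands on or next to the reacting atoms? C4 bears the trifluoroacetyl group, a carbonyl carbon carrying a trifluoromethyl group, and C6 is bonded directly to C4. The other ring neighbour of C12 is C11, a diene carbon carrying one hydrogen. On the alkene, C1 and C3 each bear one ring carbonyl group, and the ring oxygen links those two carbonyl carbons.

How far have the four bonds come at the saddle point, and where does that stand among steps of this class?

At B3LYP-D3(BJ)/def2-SVP in the gas phase: electronic energies, counted from the complex of the two partners; a bond's progress is the share made of its change in Wiberg bond order between the path's two ends. 31.1 kcal/mol is the barrier, -34.8 kcal/mol the reaction energy. The saddle point has H12-C1 at 1.43 Å (bond order 0.39), H6-C3 at 1.52 Å (bond order 0.32), H12-C12 at 1.32 Å (bond order 0.51) and C6-H6 at 1.26 Å (bond order 0.58). At the saddle point the four forming and breaking bonds have come 40% of their way on the mean; its class, 33 steps computed alike, has a median of 40%, with eight of ten from 39% to 41%: this step lies at that median. Up to a reaction energy of -39.0 kcal/mol, their median, these steps make up the more downhill half, with saddle points at a median of 40%; the other half at 41%: within a point of each other: in this class the two halves do not part; this step is of the less downhill half. Three classes computed alike, in the order of their median reaction energies, each with that median and with the median of how far the bonds have come at its saddle points: this step's class, 33 steps: -39.0 kcal/mol, 40%; a Claisen-type [3,3]-sigmatropic rearrangement of an allyl vinyl or allyl aryl ether, sulfide or amine, 2,132 steps: -16.3 kcal/mol, 44%; a loss of dinitrogen from a diazirine to a carbene, 54 steps: +2.2 kcal/mol, 37%. In this step's class the bonds have come within one point of the class's median in eight of ten or more of the steps: so much to allow for on a next step of the class. On the same geometries the more reliable ωB97M-V/def2-TZVP gives this step a barrier of 38.9 kcal/mol. At ωB97M-V/def2-TZVP the median reaction energy for the loss of dinitrogen from a diazirine to a carbene would be about -3 kcal/mol in place of +2.2 kcal/mol, so over half of the steps counted for it are downhill, not uphill.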